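`C[C@@H:7]1[CH:2]=[C:6](c2ncco2)[CH2:9][N:8]=[N:5]1`

Two bonds have to break, C7-N5 and C9-N8, and none has to form between atoms that were apart: `C[C@@H:7]1[CH:2]=[C:6](c2ncco2)[CH2:9][N:8]=[N:5]1>>C/[CH:7]=[CH:2]\[C:6](c1ncco1)=[CH2:9].[N:8]#[N:5]`.

The step drawn here, read from left to right, is a retro-Diels-Alder loss of dinitrogen from a 3,6-dihydropyridazine to a diene.

What is the reactant? It is `C[C@@H:7]1[CH:2]=[C:6](c2ncco2)[CH2:9][N:8]=[N:5]1`, a ring of six atoms running C7, C2, C6, C9, N8, N5 and back to C7. One double bond joins N8 and N5, and another joins C2 and C6.

What sits at the reacting atoms? C7 is a stereocentre bearing a methyl group and one hydrogen. C2 bears one hydrogen. C6 bears an oxazole ring, attached through the carbon between that ring's nitrogen and oxygen. C9 is a methylene group.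

What is new in the products? N8-N5 rises to a triple bond, which gives dinitrogen, `N#N`. The carbon product is the open diene `[CH2:9]=[C:6](/[CH:2]=[CH:7]\C)c1ncco1`: C7-C2 rises to a double bond, C6-C9 rises to a double bond, and C2-C6 drops to a single bond. C7 now bears its methyl group on that new double bond, on the same side as C6, and C9 is a terminal methylene end.

B3LYP-D3(BJ)/def2-SVP, gas phase, for energies, geometries and harmonic frequencies alike; in this class one molecule passes through the saddle point, and both barriers count from the reactant at its lowest located minimum. To the electronic barrier is added the change in zero-point energy, the energy that a molecule's vibrations keep even at absolute zero. With zero-point energy the barrier of this step reads 12.6 kcal/mol, in electronic energy 14.3 kcal/mol: they differ by the correction, -1.7 kcal/mol. 337 of this class's steps give a median correction of -1.8 kcal/mol; their middle four fifths span -2.0 kcal/mol to -1.6 kcal/mol; the step told here lies inside that range. Taking 1.8 kcal/mol off the electronic barrier of each of these steps gave the one with zero-point energy to within 0.2 kcal/mol in at least four cases in five: the margin to keep. Here: 14.3 kcal/mol less 1.8 kcal/mol leaves 12.5 kcal/mol, against 12.6 kcal/mol computed: 0.1 kcal/mol apart, inside the margin.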